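Begin with what the drawing settles: `Cl[C:1]1=[CH:9][CH2:4][CH2:5][CH:8]=[CH:10]1.N#C/[CH:12]=[CH:6]/C#N>>Cl[c:1]1[cH:9][cH:4][cH:5][cH:8][cH:10]1.N#C[CH2:12][CH2:6]C#N`. As drawn, from left to right, this step is a transfer of two hydrogens from a dihydroarene to an alkene, drawn as one step. Partner A is `Cl[C:1]1=[CH:9][CH2:4][CH2:5][CH:8]=[CH:10]1`, which bears C1, H5, C4, C5, C8, C9, C10 and H4, and partner B is `N#C/[CH:12]=[CH:6]/C#N`, which bears C6 and C12. In partner A the ring carries chlorine on C1, and C1 is double-bonded to C9, which is joined to C4. On the other side of the ring, C5 is joined to C8, which is double-bonded to C10. C4 and C5 are neighbouring methylene carbons, each next to a ring double bond. In partner B, C12 and C6 are joined by the double bond, and each bears a cyano group. Two bonds must form, H4-C12 and H5-C6, and two must break, H4-C4 and C5-H5.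

What has to be known? Do both hydrogens cross in a single event, or does an intermediate stand between the two sides? On that, the path runs in one stage, and the saddle point has a single imaginary frequency of 1339i cm-1. What does that structure look like? Its optimised geometry has H4-C12 at 1.44 Å and H5-C6 at 1.53 Å and H4-C4 at 1.32 Å and C5-H5 at 1.26 Å at the transition state. The path opens with H4-C4 measuring 1.11 Å at the reactant end of the path and C5-H5 measuring 1.10 Å. It finishes with H4-C12 measuring 1.10 Å at the product end of the path and H5-C6 measuring 1.10 Å.

Lengths alone leave open how far the bonds have come. Bond orders are Wiberg bond orders in the IAO basis and charges are IAO charges, at B3LYP-D3(BJ)/def2-SVP. In those terms, the four forming and breaking bonds have made 40% of their change in bond order on average at the transition state, and this is an early transition state. Do the two breaking bonds move as a pair? Along the path H4-C4 and C5-H5 change together. And C12-C6, which drops to a single bond? At the saddle point the calculation has C12-C6 with a bond order of 1.28 at the transition state. Which partner gives up electrons on the way there? Partner A has given up 0.29 e of charge at the transition state, and partner B has taken up 0.29 e of charge at the transition state.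

Only now comes the height. The level is ωB97M-V/def2-TZVP//B3LYP-D3(BJ)/def2-SVP in the gas phase and the energies are given in electronic energy, unless something else is named; a barrier is counted from the separated molecules. For the climb, the calculation has a 30.5 kcal/mol barrier in electronic energy above the separated molecules at ωB97M-V/def2-TZVP//B3LYP-D3(BJ)/def2-SVP in the gas phase. What does bending each partner into shape cost? The electronic distortion energy of partner B at B3LYP-D3(BJ)/def2-SVP in the gas phase, 12.2 kcal/mol, is smaller than that of partner A, 32.3 kcal/mol. Set against these stands an electronic interaction energy of -25.0 kcal/mol between the two distorted partners at the transition state at B3LYP-D3(BJ)/def2-SVP in the gas phase. Where does the step end? It closes with a -39.0 kcal/mol reaction energy in electronic energy between the separate, relaxed molecules of the two sides at ωB97M-V/def2-TZVP//B3LYP-D3(BJ)/def2-SVP in the gas phase.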